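`CCOC(=O)[C:5](=[CH2:8])[CH2:6][N+:9](C)(C)[O-:7]`

Look at the drawing, and you find an ethyl ester group on C5 and two methyl groups on N9: `CCOC(=O)[C:5](=[CH2:8])[CH2:6][N+:9](C)(C)[O-:7]>>CCOC(=O)[C:5]([CH2:8][O:7][N:9](C)C)=[CH2:6]`. The step drawn here, read from left to right, is a [2,3]-Meisenheimer rearrangement of an allylic amine oxide. What is the molecule on the left? It is the amine oxide `[CH2:8]=[C:5]([CH2:6][N+:9](C)(C)[O-:7])C(=O)OCC`, with a formal positive charge on N9 and a formal negative charge on O7. Its allyl unit runs C6, C5, C8, and the ester group sits on the middle carbon of that unit. What about the two end carbons? C6 and C8 are methylene carbons, each with two hydrogens, and only C6 is bonded to N9. What is the molecule on the right? It is `[CH2:6]=[C:5]([CH2:8][O:7][N:9](C)C)C(=O)OCC`, and it carries no formal charges. Count the atoms on both sides and you get the same set, so the two structures are isomers. Which bond is new? C8-O7 forms, which gives O7 two bonds where the reactant has one. Which bond is gone? C6-N9 breaks, which gives N9 three bonds where the reactant has four. And what happens in the allyl unit? C5-C6 rises to a double bond, and C8-C5 drops to a single bond. The level is B3LYP-D3(BJ)/def2-SVP in the gas phase, for geometries and harmonic frequencies too; both reaction energies are taken between the reactant and the product, each at its lowest located minimum, the reactant side's energy being taken off the product side's; the class is one in which one molecule becomes another. For this step the calculation gives a reaction energy of -13.6 kcal/mol in electronic energy and of -14.2 kcal/mol with zero-point energy: its correction is -0.6 kcal/mol. Zero-point energy is what vibrations hold even at absolute zero; as many molecules leave as entered, and what changes is how stiff the vibrations are. For the 14,077 computed steps of whatever class in which one molecule becomes another, the largest with 26 non-hydrogen atoms, the corrections have their median at 0.0 kcal/mol; -0.9 kcal/mol to +1.8 kcal/mol holds four in five; without a class to go by, the estimate is the electronic reaction energy itself, give or take 1.8 kcal/mol. Set apart as this class, 33 counted steps show a median correction of -0.7 kcal/mol, with -1.0 kcal/mol to -0.1 kcal/mol for four in five; the step told here stands inside that range. To estimate the reaction energy with zero-point energy of a further step of this class, take 0.7 kcal/mol off its electronic reaction energy and allow 0.6 kcal/mol, that range's farthest reach from its median; such a margin covers the correction alone and says nothing of how accurate either reaction energy is. This step by the coarser rule: -13.6 kcal/mol unchanged, against -14.2 kcal/mol from the calculation, a gap of 0.6 kcal/mol, inside that rule's margin of 1.8 kcal/mol. Worked with the class's median, -13.6 kcal/mol less 0.7 kcal/mol comes to -14.3 kcal/mol, 0.1 kcal/mol from the computed -14.2 kcal/mol, inside the class's margin of 0.6 kcal/mol; of the two the class's rule lands nearer.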